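`CCO[C:8](=[CH2:3])[CH2:6][O:1][C:5](OC)=[CH2:9]>>CCO[C:8]([CH2:3][CH2:9][C:5](OC)=[O:1])=[CH2:6]`

`CO[C:5](=[CH2:9])[O:1][CH2:6][C:8](C(=O)N(C)C)=[CH2:3]>>CO[C:5]([CH2:9][CH2:3][C:8](C(=O)N(C)C)=[CH2:6])=[O:1]`

As drawn, from left to right, either reaction is a Claisen-type [3,3]-sigmatropic rearrangement of an allyl vinyl or allyl aryl ether, sulfide or amine.

Both reactions run along the same chain of six atoms: C3 is double-bonded to C8, C8 is joined to C6, C6 to O1, O1 to C5, and C5 is double-bonded to C9. In both molecules C5 also carries a methoxy group, and O1 links an allyl part to a vinyl part. The bond changes are shared too. C9-C3 forms between the two methylene ends of the chain, and O1-C6 breaks. In the same step C5-O1 and C6-C8 each rise to a double bond, while C9-C5 and C8-C3 each drop to a single bond.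

The one change is the group on C8. The ethoxy member has an ethoxy group there, attached through its oxygen. The dimethylcarbamoyl member has a dimethylcarbamoyl group, attached through its carbonyl carbon. C8 itself neither gains nor loses a bond: it stands next to C3, which takes the new bond, and next to C6, which gives up its bond to O1.

Each product is a methyl ester, with O1 as its carbonyl oxygen. C9 and C3 link C5 to C8, and C6 is a terminal methylene on C8, which still bears its group.

No structure is optimised anew for either level: the geometries are those of B3LYP-D3(BJ)/def2-SVP; both members' barriers are counted from the reactant at its lowest located minimum; a gap is called only where it is larger than 1.0 kcal/mol; the barriers are given in electronic energy, in the gas phase. The members are compared by their boat transition states, and the chair ones are left out.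

The ethoxy member's barrier stands at 27.8 kcal/mol and the dimethylcarbamoyl member's at 20.9 kcal/mol at B3LYP/def2-SVP: the dimethylcarbamoyl member has the lower barrier, by 6.9 kcal/mol.

At B3LYP-D3(BJ)/def2-SVP one finds a barrier of 23.7 kcal/mol for the ethoxy member and of 18.5 kcal/mol for the dimethylcarbamoyl member; between the two lies a gap of 5.2 kcal/mol, the dimethylcarbamoyl member being the lower.

The ethoxy member's barrier moves by -4.1 kcal/mol from B3LYP/def2-SVP to B3LYP-D3(BJ)/def2-SVP, the dimethylcarbamoyl member's by -2.4 kcal/mol; with its sign, as the dimethylcarbamoyl member's barrier less the ethoxy member's, the gap reads -6.9 kcal/mol and then -5.2 kcal/mol: a move of 1.7 kcal/mol.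

Across 1,500 counted pairs of 1,538 reactions in this class, the sizes of the moves have these medians: 3.3 kcal/mol for a barrier, 0.5 kcal/mol for a gap; for eight of ten gaps the move is 1.0 kcal/mol or less; the order that is called at B3LYP/def2-SVP, in 877 pairs, stands at B3LYP-D3(BJ)/def2-SVP in 732, is turned round in none and is too close to call in 145; the count takes in this pair too.

Where a further pair of the class comes in, take the gap at B3LYP/def2-SVP as the estimate of the gap at B3LYP-D3(BJ)/def2-SVP, usually to within 1.0 kcal/mol; the barriers themselves move at least twice as far: 3.3 kcal/mol in the median against 0.5 kcal/mol; these numbers leave aside how near either level comes to the truth.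

The gap of this pair moves by 1.7 kcal/mol, which lies beyond the 1.0 kcal/mol that covers eight cases of ten; the dimethylcarbamoyl member has the lower barrier at B3LYP/def2-SVP and at B3LYP-D3(BJ)/def2-SVP alike: the order holds.

How often such an estimate holds was counted on some computed cases of the class; for further cases it may hold less often.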